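The bonds that form and break are the first thing to read from the step, `[Pd:2]<-1([c:3]2ccccc2Cc2c[nH]c(n(/c2=N\[H])-c2ccc(Cl)c(Cl)c2)=O)(<-[P:5](c2ccccc2)(c2ccccc2)c2ccccc2)([Br:6])<-[CH:1](=[CH2:4]1)C(OC)=O>>[Pd:2]<-12(<-[P:5](c3ccccc3)(c3ccccc3)c3ccccc3)(<-[cH]3cccc([c:3]31[CH2:4][C@H:1]2C(=O)OC)Cc1c[nH]c(=O)n(/c1=N\[H])-c1cc(Cl)c(Cl)cc1)[Br:6]`. In the drawing C3-C4 forms while Pd2-C4 breaks and Pd2-C3 loosens. The drawing shows an insertion of an alkene into a bond between palladium and an aryl carbon. The atoms that move are C3, C4 and C1, and Pd2 is the centre around which they move. C3 belongs to an aryl ring bonded directly to Pd2, and the same ring carries a methylene bridge to a pyrimidine ring. That pyrimidine ring bears a carbonyl group, an imine group and, on a ring nitrogen, a dichlorophenyl group. The alkene is C1-C4, held side-on by Pd2, with a methyl ester on C1 and a terminal methylene at C4. The ligands of Pd2 at the start include triphenylphosphine and bromide. Geometries and energies stem from a neural network potential, OrbMol v2.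

The drawing leaves some matters open, and each can be put as a question. Must the alkene turn before it can insert? The alkene starts in the plane of the other ligands, so no turn from an upright form is in the barrier. Does the order of the groups around Pd2 change during the step? On Pd2, C3 lies opposite Br6 at the start and C1 opposite P5 at the end, and no rearranged form was computed. What becomes of the aryl ring once C4 has joined it? The ring that moved stays on Pd2 at the end, side-on through C3 and its neighbour.

The shape at each point comes next, beginning with the new carbon-carbon bond. At the saddle point C3-C4 is 1.98 Å; it is 2.71 Å in the reactant form and 1.52 Å in the product form. The attention then moves to the metal and the atoms it gives up. Pd2-C3 goes from 2.03 Å in the reactant form to 2.11 Å at the saddle. Pd2-C4 is 2.46 Å in the reactant form, 2.34 Å at the transition state and 2.81 Å in the product form. The alkene bond and the new metal-carbon bond follow. C1-C4 is 1.35 Å in the reactant form, 1.42 Å at the saddle and 1.52 Å in the product form. At the transition state Pd2-C1 is 2.12 Å, in the product form 2.07 Å. In the product form, C4 is a methylene between C3 and C1, while C1 holds Pd2 and the ester. The remaining ligands complete the picture. In the reactant form Pd2-P5 is 2.28 Å, at the saddle point 2.33 Å, in the product form 2.41 Å. In the reactant form Pd2-Br6 is 2.56 Å, at the saddle point 2.49 Å, in the product form 2.44 Å.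

The energies remain to be read. OrbMol v2 imitates ωB97M-V/def2-TZVPD; a small network taught at that level on similar steps corrected its electronic energies. Zero-point energy is left out of the electronic energies. The scale is gas-phase electronic energy, from the starting form. The path passes over a saddle point 11.0 kcal/mol above the start. One starting conformer lies behind the barrier. The step ends 12.5 kcal/mol below its start. From the product form, the path has a barrier that comes to 23.5 kcal/mol for the way back. Only this step of the cycle was computed.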